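One bond has to be made and two have to be broken in `COC(=O)O[CH2:9][C:3](=O)[CH:4]=[N+:5]=[N-:6]>>COC(=O)O[CH2:9][CH:4]=[C:3]=O.[N:5]#[N:6]`. C9-C4 forms. C9-C3 breaks. C4-N5 breaks. As drawn, from left to right, this step is a Wolff rearrangement. The left side is one molecule, the diazo ketone `COC(=O)O[CH2:9][C:3](=O)[CH:4]=[N+:5]=[N-:6]`. Its carbonyl carbon C3 is bonded to C4 and to C9. C4 bears one hydrogen and the diazo group, in which N5 carries the formal positive charge and the terminal atom N6 the formal negative charge. C9 is a methylene carbon, and its remaining heavy substituent is the oxygen of a methyl carbonate group. The right side holds two molecules. One is the ketene `COC(=O)O[CH2:9][CH:4]=[C:3]=O`, in which C3 is the central carbon of the cumulated unit, double-bonded to its oxygen on one side and to C4 on the other. C4 now bears the methylene carbon C9 beside its hydrogen, and C3 has lost its carbon substituent. The other molecule is dinitrogen `[N:5]#[N:6]`, made up of N5 and N6 alone. C3-C4 rises to a double bond, and N5-N6 rises to a triple bond. The formal charges of the diazo group are gone, and neither product molecule carries any.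

Throughout this class one molecule becomes two; geometries, harmonic frequencies and energies are all computed at B3LYP-D3(BJ)/def2-SVP in the gas phase; for both reaction energies the reactant side's energy is taken off the product side's: a difference between the separate, relaxed molecules of the two sides. The correction of this step is -2.5 kcal/mol: its reaction energy is -25.0 kcal/mol in electronic energy and -27.5 kcal/mol with zero-point energy. Splitting one molecule into two turns some vibrations into free motion; each vibration holds zero-point energy even at absolute zero, and the product side carries less of that energy. Over all 8,144 computed steps in which one molecule becomes two, whatever their class, none larger than 24 non-hydrogen atoms, the middle one of the corrections is -3.8 kcal/mol; four in five stay between -5.0 kcal/mol and -2.4 kcal/mol; for any such step of a class not counted here: take 3.8 kcal/mol off its electronic reaction energy; margin 1.4 kcal/mol. Narrowed to this class (110 counted steps) the median correction is -2.9 kcal/mol and four in five fall between -3.0 kcal/mol and -2.7 kcal/mol; the step told here stands over that range. On a further step of the class the estimate of the reaction energy with zero-point energy is its electronic reaction energy less 2.9 kcal/mol, give or take 0.2 kcal/mol, that range's farthest reach from its median; both margins are on the correction between the two kinds of energy, neither on the level's own error. Here the rule by the count of molecules yields -28.8 kcal/mol and the calculation -27.5 kcal/mol: a gap of 1.3 kcal/mol, inside that rule's margin of 1.4 kcal/mol. With the class known, -25.0 kcal/mol less 2.9 kcal/mol comes to -27.9 kcal/mol, which leaves 0.4 kcal/mol to the computed -27.5 kcal/mol, outside the class's margin of 0.2 kcal/mol; here the class's rule comes nearer. On the same geometries the more reliable ωB97M-V/def2-TZVP gives this step an electronic reaction energy of -36.3 kcal/mol.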